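The question: in the step `[CH2:2]=[S+:5][O-:7].C/[CH:9]=[CH:3]\c1cccc(C#N)c1>>C[C@H:9]1[O:7][S:5][CH2:2][C@H:3]1c1cccc(C#N)c1`, which bonds change, and how high is the barrier?

The ring in which the bonds change has five atoms at the transition state, which is exo: C2, S5 and O7 of `[CH2:2]=[S+:5][O-:7]`, with C3 and C9 of `C/C=C\c1cccc(C#N)c1`. Read the sulfur compound as a chain of three atoms. C2 is a methylene carbon, joined by a double bond to S5, which bears a formal positive charge; S5 is joined by a single bond to O7, which bears a formal negative charge. The two ends of this chain are therefore C2 and O7, and S5 stands between them.

The alkene offers two atoms, C3 and C9, joined by the double bond C3-C9. C9 carries a methyl group. C3 carries an aryl ring with a cyano group meta to the point of attachment, and the two substituents stand cis across the double bond as drawn.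

Three atoms and two atoms close one ring when each end of the chain meets one alkene carbon. The product `C[C@H:9]1[O:7][S:5][CH2:2][C@H:3]1c1cccc(C#N)c1` shows which end meets which. C2-C3 is a new bond, at the carbon that carries the aryl ring; O7-C9 is a new bond, at the carbon that carries the methyl group. C2-S5 drops to a single bond, and C3-C9 drops to a single bond. S5-O7 is drawn as a single bond on both sides of the arrow, and the product as drawn has no formal charges. Going round the product ring, O7 is bound to S5, S5 to C2, C2 to C3, C3 to C9 and C9 back to O7. C3 and C9 are stereocentres in the product, each with one hydrogen.

How high is the barrier of this ring closure?

Each number in a solvent rests on single points at the gas-phase geometries, in electronic energy at B3LYP-D3(BJ)/def2-SVP, and is set against the gas phase; the barrier is counted from the complex of the two partners; up to 0.5 kcal/mol counts as about the same. The calculation finds a barrier of 19.0 kcal/mol in the gas phase. For acetonitrile, the conductor-like model raises the barrier by 0.3 kcal/mol; SMD lowers it by 0.7 kcal/mol: the first counts as about the same as in the gas phase. For toluene, the conductor-like model raises the barrier by 0.2 kcal/mol; SMD lowers it by 0.8 kcal/mol: the first counts as about the same as in the gas phase. The methyl group stays on C9 in the product as drawn. Acetonitrile and toluene leave the barrier about where the other does, 0.1 kcal/mol apart, both in the conductor-like model. The charges are IAO charges. The labelled atoms are C2, S5 and O7 of the sulfur compound and C3 and C9 of the alkene; at them C2-C3 and O7-C9 form, and C2-S5 and C3-C9 drop to single bonds. The labelled atoms bear 0.53 e less charge, whatever its sign, at the transition state than at the reactant end of the path. Of every 100 steps computed alike whose labelled atoms bear over 0.10 e less charge, signs aside, at the transition state, acetonitrile in the conductor-like model lowers the barrier in 31, leaves it about the same in 35 and raises it in 34: this step is one of the 35 with about the same barrier; in SMD acetonitrile lowers this step's barrier. With the geometries unchanged, a better level, ωB97M-V/def2-TZVP, gives this step a gas-phase barrier of 26.2 kcal/mol.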